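`CCC(=O)[N-:3][N+:4](C)=[CH2:8].[CH:5]#[CH:9]>>CCC(=O)[N:3]1[N:4](C)[CH2:8][CH:5]=[CH:9]1`

`C[N+:4](=[CH2:8])[N-:3]C(=O)c1ccccc1.[CH:5]#[CH:9]>>C[N:4]1[CH2:8][CH:5]=[CH:9][N:3]1C(=O)c1ccccc1`

Taken from left to right as drawn, the one reaction is a 1,3-dipolar cycloaddition of an azomethine imine to an alkyne and so is the other.

One change separates the two: the ethyl member has an ethyl group on the carbonyl carbon where the phenyl member has a phenyl group. The atom labels are shared, so these notes cover both at once. Left-hand side of each: two molecules. One is the azomethine imine, a chain of C8, N4 and N3, with C8-N4 drawn as a double bond, a formal plus on N4 and a formal minus on N3. The other is the alkyne, with C5 and C9 joined by a triple bond. Right-hand side of each: one neutral molecule holding a five-membered ring. That ring runs N3, N4, C8, C5, C9 and back to N3. New bonds: C8-C5 forms and N3-C9 forms. C8-N4 drops to a single bond. C5-C9 is a triple bond on the left and a double bond on the right. No atom pair bonded on the left is unbonded on the right, and both formal charges are gone. Now the changed group. On both sides it is bonded to the carbonyl carbon, and that carbon is bonded to N3. The ethyl or phenyl group therefore stands one atom away from N3, with the carbonyl carbon between them.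

Which member has the lower, that is the more negative, reaction energy is said only for differences above 1.0 kcal/mol; the reaction energies compared are electronic ones, for the gas phase; both reaction energies are defined alike: the difference between the separate, relaxed molecules of the two sides, with the left-hand side subtracted; structures are not part of the comparison: reactants and products are those optimised at B3LYP-D3(BJ)/def2-SVP for both levels.

At B3LYP-D3(BJ)/def2-SVP the reaction energy of the ethyl member is -66.4 kcal/mol and that of the phenyl member -63.0 kcal/mol; the two differ by 3.4 kcal/mol, with the ethyl member the lower.

At B3LYP-D3(BJ)/def2-TZVP, -58.7 kcal/mol is computed as the reaction energy of the ethyl member, -55.6 kcal/mol as that of the phenyl member; the ethyl member's reaction energy is the lower of the two, by 3.1 kcal/mol.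

Subtracting the ethyl member's reaction energy from the phenyl member's gives the energy of a formal exchange: the phenyl member's reaction forwards, the ethyl member's backwards.

As the level changes, the ethyl member's reaction energy shifts by +7.7 kcal/mol, the phenyl member's by +7.4 kcal/mol; the difference was +3.4 kcal/mol and becomes +3.1 kcal/mol: a change of 0.3 kcal/mol.

For 79 pairs from 92 reactions of the class, one reaction energy shifts by 8.6 kcal/mol and a pair's difference by 0.3 kcal/mol (median sizes); in eight pairs out of ten the difference changes by 0.8 kcal/mol at most; ranking is possible at B3LYP-D3(BJ)/def2-SVP for 55 pairs: at B3LYP-D3(BJ)/def2-TZVP the ranking comes out the same in 54, opposite in none, too close to call in 1; this pair is part of that count.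

If the pair is a new one of this class, estimate the difference at B3LYP-D3(BJ)/def2-TZVP by the one at B3LYP-D3(BJ)/def2-SVP; eight times out of ten the two lie within 0.8 kcal/mol; the ranking is kept in 54 of 55 ranked pairs; one reaction energy alone shifts by 8.6 kcal/mol in the median, at least double the 0.3 kcal/mol of a difference; whether either level is right in itself, these counts do not say.

In this pair the difference changes by 0.3 kcal/mol, within the rule's 0.8 kcal/mol; the ethyl member stays the lower member, at B3LYP-D3(BJ)/def2-SVP and at B3LYP-D3(BJ)/def2-TZVP.

How often such an estimate holds was counted on some computed cases of the class; for further cases it may hold less often.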